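Begin with what the forecaster could see and what it could not. It saw the structures, the bonds that change, the level and the medium, and it saw no number from the calculation. You start from the same place. Here is the step as drawn: `CCO[C@]1(C)C[C@H:3]2[CH:2]=[N:1][C@@H:4]1[N:9]=[N:7]2>>CCO[C@]1(C)C[CH:3]=[CH:2][N:1]=[CH:4]1.[N:7]#[N:9]`.

As drawn, from left to right, this step is a retro-Diels-Alder loss of dinitrogen from the bicyclic adduct of an azine and an alkene.

Read the left side with me. Two nitrogens, N7 and N9, joined by a double bond, bridge C3 and C4. C3 is bonded to C2, C2 is double-bonded to N1, and N1 is bonded to C4. On the other side, a methylene links C3 to the ring carbon that carries the ethoxy and methyl groups, and that carbon is bonded to C4. What must happen? C3-N7 breaks and N9-C4 breaks, and N7 and N9 leave as dinitrogen. On the right side, C3-C2 rises to a double bond, C4-N1 rises to a double bond, N7-N9 rises to a triple bond and N1-C2 drops to a single bond. What stays is a six-membered ring with one nitrogen.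

What can you reason from there? The forecaster expected a large driving force, because a very stable small molecule would leave and the new ring would gain conjugation. It reasoned that such a step should have a transition state that looks like the reactant, with both breaking bonds only partly stretched. The forecaster concluded that the transition state would be early.

How far should each bond stretch? The forecaster argued that the two would stretch unequally. It reasoned that the lone pair of N1 could feed into C4 as the bond to N9 loosened, which is probably mistaken, since that lone pair lies in the plane of the imine and is poorly aligned with the breaking bond. It thought that the carbon bearing the ethoxy group would also donate electron density toward C4, probably a mistake too: that carbon is saturated, so the oxygen cannot donate through it and instead withdraws inductively. C3 was thought to draw less stabilization from C2. The forecaster expected N9-C4 to come out longer than C3-N7.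

And the barrier? On the same premises, the forecaster thought that the ring nitrogen and the alkoxy group would add weak stabilization and would help to hold the barrier down.

Now open the calculation. Take one convention along from here: unless something else is named, an energy here is an enthalpy at ωB97M-V/def2-TZVP on geometries from B3LYP-D3(BJ)/def2-SVP in the gas phase, and a barrier is counted from the minimum at the reactant end of the path. The calculation sets the balance of the step at a -36.3 kcal/mol reaction energy in enthalpy between the minima at the two ends of the path at ωB97M-V/def2-TZVP//B3LYP-D3(BJ)/def2-SVP in the gas phase.

How high is the pass? The step has to clear a barrier in enthalpy above the minimum at the reactant end of the path at ωB97M-V/def2-TZVP//B3LYP-D3(BJ)/def2-SVP in the gas phase that comes to 9.1 kcal/mol. The blind forecast of 21.0 kcal/mol for the barrier in enthalpy above the minimum at the reactant end of the path at ωB97M-V/def2-TZVP//B3LYP-D3(BJ)/def2-SVP in the gas phase lies 11.9 kcal/mol over the calculated value.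

The path runs in one stage. What do the two bridge bonds do along it? On the side of C3 you pass a C3-N7 distance of 1.51 Å at the reactant end of the path and then a C3-N7 distance of 1.87 Å at the transition state. The forecast of 1.95 Å for C3-N7 is 0.08 Å longer than the calculated value and counts as a hit. On the other side of the bridge the calculation has an N9-C4 distance of 1.50 Å at the reactant end of the path and then an N9-C4 distance of 1.77 Å at the transition state. The forecast of 2.10 Å for N9-C4 is 0.33 Å longer than the calculated value. Side by side, C3-N7 at the transition state, 1.87 Å, is longer than N9-C4, 1.77 Å. The forecast that N9-C4 would be the longer of the two does not hold.

Now the bond orders, with one more convention: by bond order is meant the Wiberg bond order in the IAO basis, by charge the IAO charge, at B3LYP-D3(BJ)/def2-SVP. The pair under stretch shows C3-N7 with a bond order of 0.55 at the transition state and N9-C4 with a bond order of 0.60. In the ring, the calculation has C3-C2 with a bond order of 1.26, C4-N1 with a bond order of 1.27 and N1-C2 with a bond order of 1.57. The departing nitrogens show N7-N9 with a bond order of 2.34.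

How far have the two breaking bonds come? C3-N7 has made 41% of its change in bond order, and N9-C4 has made 36% of its change in bond order. On average the two breaking bonds stand at 39% of their change in bond order. The blind forecast that the transition state would be early holds: the saddle point is early.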